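How do the bonds change in `N#CC[C:1]1(CC#N)[CH2:6][C:5](=O)[CH2:3]1>>N#CC[C:1](CC#N)=[CH2:3].O=[C:5]=[CH2:6]`, and how high is the barrier of this step?

The bonds to name are C6-C1 and C3-C5, and both break. As drawn, from left to right, this step is a [2+2] cycloreversion of a cyclobutanone to a ketene and an alkene. The reactant `N#CC[C:1]1(CC#N)[CH2:6][C:5](=O)[CH2:3]1` has a four-membered ring made of C1, C6, C5 and C3. C5 is the ring's carbonyl carbon and bears the oxygen, and its two ring neighbours, C6 and C3, are methylene carbons. C1 stands across the ring from C5 and is a quaternary carbon: besides C6 and C3, it bears two cyanomethyl groups, each a methylene carbon carrying a cyano group. The two bonds that break are opposite edges of the ring. Of the other two edges, C6-C5 rises to a double bond in the ketene `[CH2:6]=[C:5]=O`, where C5 bears the oxygen and C6 is a methylene end. C1-C3 rises to a double bond in the alkene `[CH2:3]=[C:1](CC#N)CC#N`, where C3 is a methylene end and C1 is the carbon with the substituents.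

The two barriers told here count from the reactant at its lowest located minimum; in this class one molecule passes through the saddle point; all at B3LYP-D3(BJ)/def2-SVP in the gas phase, the geometries and harmonic frequencies too. To the electronic barrier is added the change in zero-point energy, the energy that a molecule's vibrations keep even at absolute zero. This step's barrier goes from 49.5 kcal/mol in electronic energy to 47.3 kcal/mol with zero-point energy: by -2.2 kcal/mol. 53 steps of the class are counted: their median correction is -2.1 kcal/mol, and four of five run from -2.6 kcal/mol to -1.8 kcal/mol; this step's correction lies inside that range. On a further step of the class take 2.1 kcal/mol off the electronic barrier and keep a margin of 0.5 kcal/mol: that held in at least four of five counted steps. The rule's answer for this step is 47.4 kcal/mol, the calculated barrier 47.3 kcal/mol; they part by 0.1 kcal/mol: inside the margin.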